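A: How high is the barrier in this molecule?

B: Begin with the drawing. `C1(CCCCC1)[NH:11][c:9]1n2ccccc2[n:3][c:7]1-[c:5]1[c:2]([C:6]([F:10])(F)F)[cH:4]cc[cH:8]1`

A: Where do the numbers come from?

B: OrbMol v2 (a neural network potential) provided both energies and geometries.

A: Then what do you read off the structure, and what moves?

B: A benzene ring is joined through C5-C7 to a five-membered ring, and that ring is fused to a six-membered ring through a shared nitrogen. N11 links C9 to a cyclohexyl ring. C5 is bonded to C2 and C8, and C7 is bonded to N3 and C9. No bond forms or breaks: this is the passage of two linked aromatic rings through a common plane.

A: What sits on either side of that bond?

B: Next to the axis, C9 bears a nitrogen substituent, N3 is bare, C2 bears a trifluoromethyl group and C8 bears a hydrogen.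

A: The drawing leaves the pairing open. Which atoms meet as the rings pass?

B: In the flat form C2 lines up with N3, and C8 with C9.

A: How far do the rings turn, and what happens to the bond and angles?

B: The twist about C5-C7 runs from about 65° through 11° at the top of the barrier to about 55°. The torsion angle C2-C5-C7-C9 is -169° at the top of the barrier. C5-C7 is 1.48 Å at all three points. At the top of the barrier the angle C5-C7-N3 comes to 121°; it is 121° in the starting form and 123° in the final form.

A: Which atoms come nearest each other on the two edges?

B: On the edge where C2 faces N3, the closest contact at the top of the barrier is F10···N3 at 2.69 Å. Where C8 passes C9, H8···N11 closes to 2.24 Å at the top of the barrier.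

A: Does the trifluoromethyl group stay still during all this?

B: A turn about C6-C2 comes with the motion. The torsion F10-C6-C2-C4 measures -126° at the top of the barrier.

A: Now back to my first question. What are the energies?

B: Values are gas-phase electronic energy, measured from the starting minimum, except where stated. The molecule makes a climb of 7.3 kcal/mol in electronic energy to the saddle point and meets a barrier of 9.0 kcal/mol in free energy at 298 K, low modes after Grimme. The path started from one starting conformer.

A: Where does the step end?

B: The end lies at 0.4 kcal/mol in electronic energy against the start, which counts as level. The free energy of the step at 298 K comes to 0.8 kcal/mol.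

A: What stands behind those energies?

B: The potential approximates ωB97M-V in def2-TZVPD.

A: Was the other passage followed as well?

B: The passage with C2 facing C9 was not computed.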